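I start from the drawing: `n1cc2c(nc1NC)n(c(c(c2)-c1c(Cl)cc(cc1)-c1cccc(C)n1)=O)CC1COC2(OC1)C[N:8](C2)CCC[CH2:1][Br:6]>>[CH2:1]1[N+:8]2(CCC1)CC1(OCC(Cn3c4nc(ncc4cc(c3=O)-c3c(Cl)cc(cc3)-c3nc(ccc3)C)NC)CO1)C2.[Br-:6]`. The step is a displacement of bromide by an amine of the same chain, which closes a ring. N8-C1 forms. C1-Br6 breaks. The chain joins N8 to C1 through three methylene groups. In the product the nitrogen carries a positive charge, and bromide stands apart as an anion.

The forecaster thought first of the charges. It reasoned that a neutral molecule would turn into separated opposite charges. It argued that nothing in the gas phase would stabilise the developing ion pair. That cost should dominate the barrier.

Other things should ease the step. Bromide should be a good leaving group. The forecaster judged the primary carbon C1 open to attack. The tether should remove the cost of bringing the partners together.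

Two things should push the other way. The forecaster thought the azetidine nitrogen a somewhat weaker nucleophile, with more s character in its lone pair. The chain would also have to give up its extended shapes. The forecaster weighed these factors and guessed one value for the barrier.

Then came the geometry. The forecaster reasoned that charge separation in the gas phase would push the transition state late. It argued that the leaving group would have to be largely detached before the ionic attraction paid back. So C1-Br6 should be stretched well beyond its normal length. N8-C1 should be fairly short, though longer than the final bond. The ring tether should also favour a compact forming bond.

I have the forecast. Now I turn to the calculation. Both energies and geometries were computed with OrbMol v2, which is a neural network potential. The scale is gas-phase electronic energy, from the reactant-side minimum.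

I ask about the height first. This step has a 21.8 kcal/mol barrier. The blind guess of 24.0 kcal/mol for the barrier turned out 2.2 kcal/mol too high. Next I ask about the energy balance. The step has a -9.4 kcal/mol reaction energy, from one end of the path to the other, where the products stay together as an ion pair. A single starting conformer underlies the barrier.

Now I go to the two bonds. GFN2-xTB supplied the Wiberg bond orders.

I take the breaking bond. The reactant has C1-Br6 at 1.95 Å at the reactant end of the path. The saddle point has C1-Br6 at 2.49 Å at the saddle point, with a bond order of 0.57 for C1-Br6. The forecast of 2.60 Å for C1-Br6 lay 0.11 Å too long.

I turn to the new bond. The product has N8-C1 at 1.51 Å in the path's last minimum. The saddle point has N8-C1 measuring 2.06 Å in the transition state, with a bond order of 0.30 for N8-C1. The guess of 2.05 Å for N8-C1 lay 0.01 Å too short. Taken together, the bond orders and lengths put the transition state earlier than the forecaster expected. The potential mimics ωB97M-V with def2-TZVPD.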